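Let us put on the board what the forecaster could see, and what not. It saw the drawn reaction `O=[C:2]=[N:8][CH3:7]>>O=[C:2]1[NH:8][CH2:7]1`, the list of bonds that change, the method and the medium. It saw no number from the calculation.

We read the drawing for ourselves. The reactant `O=[C:2]=[N:8][CH3:7]` is an open chain. C7 is a methyl carbon bonded to N8, and H7 is one of the hydrogens on C7. N8 is drawn with a double bond to C2, and C2 carries a double bond to oxygen. The product `O=[C:2]1[NH:8][CH2:7]1` is a ring of three atoms, C2, N8 and C7, with the oxygen still on C2 and the former H7 now on N8. Between the two pictures C7-C2 forms. N8-H7 forms as well. C7-H7 breaks. N8-C2 drops to a single bond. The reacting atoms at the saddle point make a ring of four atoms, namely C2, N8, C7 and H7.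

Now the forecast. The forecaster reasoned that nothing in the molecule helps the step. It thought that the methyl carbon has no cause to attack C2. It thought that H7 is hardly acidic and that the nitrogen is only weakly basic. The forecaster pictured a four-centre hydrogen shift in a frame that is being bent into a small ring, and it expected this geometric conflict to make the barrier very high. The forecaster judged the product to be much less stable than the reactant. From this it concluded that the transition state should look like the product. It therefore expected the carbon-carbon contact to be closed down a good deal but still longer than a normal bond. It expected the new bond from nitrogen to hydrogen to be stretched beyond its value in the product, with the hydrogen past the middle of its transfer.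

We turn to the geometry at the saddle point, where the calculation gives C7-C2 at 1.54 Å and N8-H7 at 1.31 Å and C7-H7 at 1.23 Å at the transition state. For the electronic side of the picture we need a convention: by bond order is meant the Wiberg bond order in the IAO basis, by charge the IAO charge, at B3LYP-D3(BJ)/def2-SVP on the data set's geometries. On how far each bond has come: C7-C2 has made 84% of its change in bond order at the transition state, and N8-H7 has made 43% of its change in bond order. For the bond that breaks, C7-H7 has made 47% of its change in bond order. The hydrogen is thus a little short of the middle of its transfer, not past it as the forecaster expected. Set side by side, C7-C2 is further along than N8-H7 at the transition state, and C7-H7 and N8-H7 are about equally far along at the transition state. The bond between nitrogen and the carbonyl carbon shows an N8-C2 bond order of 1.38 at the transition state. As an average over the picture, the three forming and breaking bonds have made 58% of their change in bond order on average, and the calculation gives a synchronicity of 0.77 at the transition state.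

What does all this cost? A word on conventions before we write an energy on the board: what follows is electronic energy at B3LYP-D3/TZVP in the gas phase wherever nothing else is named, with each barrier counted from the reactant as the data set optimised it on its own. The energies are the RGD1 data set's own, at B3LYP-D3/TZVP; the set assigned the saddle point to this reaction with a trained classifier and reports no path followed from it at a DFT level; bond orders and charges are ours, at B3LYP-D3(BJ)/def2-SVP on the data set's geometries. For the climb the calculation gives a barrier of 83.7 kcal/mol in electronic energy at B3LYP-D3/TZVP in the gas phase (above the reactant as the data set optimised it on its own). Between the two sides it gives a reaction energy of 38.5 kcal/mol in electronic energy at B3LYP-D3/TZVP in the gas phase (between the molecules of the two sides, each as the data set optimised it on its own). For the way back, ring to open chain, it gives a reverse barrier of 45.2 kcal/mol in electronic energy at B3LYP-D3/TZVP in the gas phase (above the product as the data set optimised it on its own).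

Now we go down the guesses one at a time. On the height of the climb: the blind forecast of 80.0 kcal/mol for the barrier in electronic energy at B3LYP-D3/TZVP in the gas phase (above the reactant as the data set optimised it on its own) came out 3.7 kcal/mol too low. On the ring-closing contact: the blind forecast of 1.90 Å for C7-C2 at the transition state came out 0.36 Å too long. On the bond from nitrogen to the migrating hydrogen: the forecast of 1.32 Å for N8-H7 came out 0.01 Å too long, which counts as a hit. On the look of the saddle point as a whole: the blind forecast that the transition state would be late does not hold: the transition state is central.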